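What does the step `CC(C)[N:7]=[N+:2]=[N-:6].C/[CH:9]=[CH:8]/C=O>>CC(C)[N:7]1[N:2]=[N:6][C@@H:9](C)[C@@H:8]1C=O` do at its labelled atoms, and what does its barrier come to?

As drawn, from left to right, this step is a 1,3-dipolar cycloaddition of an azide to an alkene.

The alkene `C/[CH:9]=[CH:8]/C=O` carries a formyl group on C8 and a methyl group on C9, drawn trans across the double bond C8-C9, and each of these two carbons bears one hydrogen. In the azide `CC(C)[N:7]=[N+:2]=[N-:6]`, an isopropyl group sits on N7, the chain runs N7, N2, N6, N2 bears the positive formal charge and the unsubstituted end N6 the negative one. Two bonds form: N7-C8 joins the substituted azide nitrogen to the carbon with the formyl group, and N6-C9 joins the terminal nitrogen to the carbon with the methyl group. C8-C9 drops to a single bond, and N7-N2 drops to a single bond. In the product `CC(C)[N:7]1[N:2]=[N:6][C@@H:9](C)[C@@H:8]1C=O`, N7, N2, N6, C9 and C8 make up a five-membered ring with no formal charges, and C8 and C9 are drawn as stereocentres. At the saddle point the carbonyl group on C8 is s-trans: its oxygen lies on the side of its bond to C8 away from the double bond C8-C9.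

As its zero a barrier has the separated molecules; the structures are the gas-phase ones throughout, and a solvent model is laid on them in single-point calculations; all barriers rest on electronic energies from B3LYP-D3(BJ)/def2-SVP. This step has a barrier of 12.8 kcal/mol in the gas phase and one of 14.2 kcal/mol in a conductor-like polarizable continuum model of toluene: the change of medium shifts the barrier by +1.4 kcal/mol. In the class as counted, 759 steps, the same change of medium shifts the barrier by +0.9 kcal/mol in the median, and by +0.4 kcal/mol to +1.6 kcal/mol in eight of ten; this step is one of the counted; it lies within that span. When a further step of the class is taken up, the estimate of the barrier in the conductor-like model of toluene is the value in the gas phase plus 0.9 kcal/mol, in most cases within 0.7 kcal/mol, the farthest that the span runs from its median; no error of a continuum model is in that margin, only the spread of the shift; the margin of this class is larger than half of its median shift (0.7 kcal/mol against 0.9 kcal/mol): in eight of ten counted steps the barrier shifts the same way, by +0.4 kcal/mol at one end and +1.6 kcal/mol at the other. On the present step 12.8 kcal/mol plus 0.9 kcal/mol comes out at 13.7 kcal/mol; computed in the conductor-like model of toluene, the barrier is 14.2 kcal/mol; the gap, 0.5 kcal/mol, lies inside the margin; had nothing been added, 1.4 kcal/mol would lie between the two.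

How often such an estimate holds was counted on some computed cases of the class; for further cases it may hold less often.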